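You have the step in front of you: `C[Si](C)(C)C[C:2]#[CH:5].C[S:7][OH:8]>>C[Si](C)(C)C[C:2](=[CH2:5])[S@@:7](C)=[O:8]`. What sits at the reacting atoms? On the left, `[CH:5]#[C:2]C[Si](C)(C)C` is a terminal alkyne: C5 is its end carbon and bears a hydrogen of its own, and C2 carries a methylene group with a trimethylsilyl group on it. Its partner, `C[S:7][OH:8]`, has a methyl group on S7, and the hydrogen H8 sits on O8. On the right stands a single molecule, `[CH2:5]=[C:2](C[Si](C)(C)C)[S@@:7](C)=[O:8]`. The step drawn here, read from left to right, is a syn addition of a sulfenic acid to an alkyne over five centres, giving the vinyl sulfoxide. Which bonds are new on the product side? C5-H8 forms, so the hydrogen that sat on oxygen ends up on the end carbon, and C2-S7 forms, so the sulfur ends up on the carbon that bears the methylene group. Which bond is gone? O8-H8 breaks. And what becomes of the two alkyne carbons? C5-C2 is triple on the left and double on the right; C5 carries two hydrogens on the product side, and C2 carries none. What do you see at sulfur? The sulfur-oxygen bond, single on the left, is drawn double on the right, and S7 is drawn there with a defined configuration. Throughout this class two molecules become one; the level is B3LYP-D3(BJ)/def2-SVP in the gas phase, for geometries and harmonic frequencies too; both reaction energies are taken between the separate, relaxed molecules of the two sides, the reactant side's energy being taken off the product side's. This step's reaction energy: -27.4 kcal/mol in electronic energy, -24.5 kcal/mol with zero-point energy; the correction is +2.9 kcal/mol. Joining two molecules into one turns part of their free motion into vibrations; each vibration holds zero-point energy even at absolute zero, and the product side carries more of that energy. Over 22,029 computed steps of every class in which two molecules become one (up to 28 non-hydrogen atoms), the correction has a median of +4.5 kcal/mol, and four in five lie between +3.4 kcal/mol and +5.6 kcal/mol; so a step of no known class is estimated by its electronic reaction energy plus 4.5 kcal/mol, with 1.1 kcal/mol as the margin. That margin comes from the classes counted, most of them cycloadditions, and holds less often outside them. Within the class, over 289 counted steps, the correction has its median at +2.9 kcal/mol; +2.7 kcal/mol to +3.1 kcal/mol holds four of five; the step told here stands inside that range. The class's rule gives a further step's reaction energy with zero-point energy as its electronic reaction energy plus 2.9 kcal/mol, give or take 0.2 kcal/mol, as far as that range reaches from the median; it is the correction's spread that the margin measures: how accurate the reaction energy is at this level is another matter. Worked on this step, the rule by the count of molecules gives -22.9 kcal/mol; computed: -24.5 kcal/mol; 1.6 kcal/mol apart, outside the count's margin of 1.1 kcal/mol. With the class's median, -27.4 kcal/mol plus 2.9 kcal/mol, the estimate for this step, -24.5 kcal/mol, meets the computed value to the tenth; here the class's rule comes nearer.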